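The cyclopentyl member: `C/[C:1](C1CCCC1)=[S+:7]\[O-:3].FC(F)(F)[C:2]#[CH:5]>>C[C@:1]1(C2CCCC2)[S:7][O:3][CH:5]=[C:2]1C(F)(F)F`. The 4-nitrophenyl member: `C/[C:1](c1ccc([N+](=O)[O-])cc1)=[S+:7]\[O-:3].FC(F)(F)[C:2]#[CH:5]>>C[C@@:1]1(c2ccc([N+](=O)[O-])cc2)[S:7][O:3][CH:5]=[C:2]1C(F)(F)F`.

The two reactions drawn here belong to one class: read from left to right, each is a 1,3-dipolar cycloaddition of a sulfine (a thiocarbonyl oxide) to an alkyne.

Both reactions start from the same alkyne and the same reacting core. In the cyclopentyl member and the 4-nitrophenyl member alike, the alkyne is `[CH:5]#[C:2]C(F)(F)F`, a terminal alkyne with a trifluoromethyl group on C2 and one hydrogen on C5. Each sulfine has a carbon, C1, doubly bonded to S7, and S7 in turn carries O3. As drawn, S7 bears a positive charge and O3 a negative one. C1 also carries a methyl group in both.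

Two bonds form: C1-C2 and O3-C5. The sulfine carbon joins the alkyne carbon that bears the trifluoromethyl group, and the sulfine oxygen joins the alkyne carbon that bears the hydrogen. In the same step, C1-S7 drops to a single bond and C2-C5 goes from a triple to a double bond. No atom is lost.

The one group that changes stands on C1, an atom that takes on a new bond. In the cyclopentyl member it is a saturated ring of five carbons, joined to C1 through one ring carbon. In the 4-nitrophenyl member it is a benzene ring, joined to C1 through one ring carbon, with a nitro group at the ring position opposite that link.

Each product is a ring of five atoms, running C1, S7, O3, C5, C2, with a double bond between C5 and C2 and no formal charges. The trifluoromethyl group stays on C2, and C1 keeps its methyl group and the group that varies.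

Two barriers that lie 1.0 kcal/mol or less apart count as too close to call; the geometries come from B3LYP-D3(BJ)/def2-SVP for both levels; both members' barriers are counted from the separated molecules; the kind of energy and the medium stay the same throughout: electronic energy, in the gas phase.

At B3LYP-D3(BJ)/def2-SVP the barrier is 6.2 kcal/mol for the cyclopentyl member and 7.3 kcal/mol for the 4-nitrophenyl member: the cyclopentyl member has the lower one, by 1.1 kcal/mol.

The cyclopentyl member's barrier stands at 16.1 kcal/mol and the 4-nitrophenyl member's at 16.8 kcal/mol at B3LYP-D3(BJ)/def2-TZVP: the two lie 0.7 kcal/mol apart, too close to call.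

Going from B3LYP-D3(BJ)/def2-SVP to B3LYP-D3(BJ)/def2-TZVP, the barrier of the cyclopentyl member moves by +9.9 kcal/mol, that of the 4-nitrophenyl member by +9.5 kcal/mol; with its sign, as the 4-nitrophenyl member's barrier less the cyclopentyl member's, the gap reads +1.1 kcal/mol and then +0.7 kcal/mol: a move of 0.4 kcal/mol.

With 562 pairs of 457 reactions of this class counted, a single barrier moves by a median of 8.1 kcal/mol, the gap of a pair by a median of 0.6 kcal/mol, signs left aside; eight of ten gaps keep within 1.0 kcal/mol; the order that is called at B3LYP-D3(BJ)/def2-SVP, in 276 pairs, stands at B3LYP-D3(BJ)/def2-TZVP in 217, is turned round in none and is too close to call in 59; the count holds this pair too.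

With a further pair of the class in view, the gap at B3LYP-D3(BJ)/def2-SVP stands for the gap at B3LYP-D3(BJ)/def2-TZVP, give or take 1.0 kcal/mol in eight cases of ten; the barriers themselves move at least twice as far: 8.1 kcal/mol in the median against 0.6 kcal/mol; what is counted is how the change of level carries through a pair, not the error of either level.

Worked on this pair: a move of 0.4 kcal/mol, within the 1.0 kcal/mol that eight of ten keep; the pair's order, called at B3LYP-D3(BJ)/def2-SVP, comes too close to call at B3LYP-D3(BJ)/def2-TZVP.

How often such an estimate holds was counted on some computed cases of the class; for further cases it may hold less often.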